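The acetoxy member: `CC(=O)O[C@H:5]1[CH2:9][C:7](c2ccccc2)=[N:1]1>>CC(=O)O/[CH:5]=[N:1]\[C:7](c1ccccc1)=[CH2:9]`. The cyclopropyl member: `c1ccc([C:7]2=[N:1][C@H:5](C3CC3)[CH2:9]2)cc1>>c1ccc([C:7](/[N:1]=[CH:5]\C2CC2)=[CH2:9])cc1`. The two reactions drawn here belong to one class: read from left to right, each is a four-electron ring opening of a 1-azetine.

Same in both: a four-membered ring of N1, C5, C9 and C7, with a phenyl ring on C7 and a methylene carbon at C9. C7 and N1 carry the ring's double bond, and C5 carries one hydrogen and the substituent. One ring bond breaks: C9-C5, the single bond between the methylene carbon and the substituted ring carbon. No new bond joins atoms that were apart, so the ring opens to a chain. Going by the drawing, C9-C7 rises to a double bond, N1-C5 rises to a double bond, and C7-N1 drops to a single bond. The one group that differs is the substituent on C5. In the acetoxy member it is an acetoxy group, bound to C5 through its single-bonded oxygen; in the cyclopropyl member it is a cyclopropyl ring, bound through one ring carbon. Either way the group sits directly on a reacting atom: C5, an end of both C9-C5 and N1-C5. C5 is a stereocentre in each azetine and is none in the product. Each product is an open chain of C9, C7, N1 and C5 in a row, with a methylene end at C9, the phenyl ring still on C7 and the varied group still on C5.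

The two barriers have one kind of zero: the reactant at its lowest located minimum; no lower barrier is named where the two lie within 1.0 kcal/mol; the numbers compared are electronic energies at B3LYP-D3(BJ)/def2-SVP; no structure is optimised anew in the solvent model: the geometries are the gas-phase ones. In the gas phase one finds a barrier of 39.9 kcal/mol for the acetoxy member and of 36.6 kcal/mol for the cyclopropyl member; the cyclopropyl member's is the lower by 3.3 kcal/mol. The acetoxy member comes to a barrier of 40.4 kcal/mol in a conductor-like polarizable continuum model of toluene, the cyclopropyl member to one of 36.8 kcal/mol; between the two lies a gap of 3.6 kcal/mol, the cyclopropyl member being the lower. Set against the gas phase, the conductor-like model of toluene moves the acetoxy member's barrier by +0.5 kcal/mol and the cyclopropyl member's by +0.2 kcal/mol; the gap between the two, counted as the cyclopropyl member's barrier less the acetoxy member's, changes from -3.3 kcal/mol to -3.6 kcal/mol, by 0.3 kcal/mol. Among 399 counted pairs that 336 reactions of the class form, barriers move by 0.2 kcal/mol in the median, gaps by 0.2 kcal/mol, each taken without its sign; in eight of ten pairs the gap moves by 0.5 kcal/mol at most; 266 of the pairs have a gap that is called in the gas phase: in the conductor-like model of toluene the order is kept in 256 of these, turned round in none and too close to call in 10; this pair is among those counted. As for a further pair of this class, take the gap in the gas phase as the estimate of the gap in the conductor-like model of toluene, usually to within 0.5 kcal/mol; against a gap's 0.2 kcal/mol, a barrier's own median move is 0.2 kcal/mol: no more; what is counted is how the change of medium carries through a pair, not the error of the continuum model. The gap of this pair moves by 0.3 kcal/mol, which lies within the 0.5 kcal/mol of eight in ten; and the order stands: the lower barrier is the cyclopropyl member's in the gas phase and in the conductor-like model of toluene.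

How often such an estimate holds was counted on some computed cases of the class; for further cases it may hold less often.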